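Which bonds have to be made and broken in `[H]/N=[C:1](/C)[C:4](C)(C)[CH2:8][OH:2]>>C[C:4](C)=[CH2:8].[H]/N=[C:1](/C)[OH:2]`, what barrier does this step have in two kinds of calculation, where does it stand among its like, and what carries over to a next step?

A carbon-oxygen bond forms, a carbon-carbon bond breaks, a carbon-oxygen bond breaks and a carbon-carbon single bond becomes a double bond: this pattern the step shares with the other members of its class, steps that start from one molecule, all from two public data sets, all recomputed alike. The sorting looks at the changing bonds and at which of them share an atom, at nothing beyond in the molecule; the members hold up to 10 non-hydrogen atoms.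

C1-O2 has to be made, and C4-C1 and C8-O2 have to be broken. The reactant `[H]/N=[C:1](/C)[C:4](C)(C)[CH2:8][OH:2]` is one open-chain molecule: an imine carbon joined to a quaternary carbon that carries a primary alcohol group. C1 is the imine carbon; it has a double bond to a nitrogen bearing one hydrogen, a methyl group, and a single bond to C4. C4 bears two methyl groups and is joined to C1 and C8. C8 is a methylene carbon between C4 and the hydroxyl oxygen O2. The chain links O2 to C1 through C8 and C4. At the saddle point, the reacting atoms C1, O2, C8 and C4 form a ring of four atoms. The step gives two molecules. In the alkene `[CH2:8]=[C:4](C)C`, C4-C8 rises to a double bond. In `[H]/N=[C:1](/C)[OH:2]`, O2 stands on C1 as a hydroxyl group, and C1 bears it beside the methyl group and the double bond to nitrogen.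

Both barriers are electronic energies in the gas phase, counted from the minimum at the reactant end of the path, on geometries from B3LYP-D3(BJ)/def2-SVP. The barrier of this step: 80.5 kcal/mol at M06-2X/def2-TZVP; 78.8 kcal/mol at ωB97M-V/def2-TZVP; the move, -1.7 kcal/mol. In its class, 343 steps computed alike, the same change comes to -2.2 kcal/mol in the median and to between -3.1 kcal/mol and -0.5 kcal/mol in eight of ten: this step lies inside that span. What carries over to a next step computed alike is the barrier at M06-2X/def2-TZVP plus the class's median, with an allowance of 1.7 kcal/mol, as an estimate of the barrier at ωB97M-V/def2-TZVP: eight of ten or more of the counted steps lay inside. If nothing is added, this step's barrier at M06-2X/def2-TZVP is 1.7 kcal/mol off the one at ωB97M-V/def2-TZVP; the class's median added gives a sum of 78.3 kcal/mol, 0.5 kcal/mol away: within the allowance. The 343 steps counted include this step.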